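The reactant `[H]/N=C1/C[O:5][C@H:7]([CH3:8])[O:2]1` is a five-membered ring in which C7 sits between the two ring oxygens O5 and O2. Besides these two oxygens, C7 carries the hydrogen H7 and the methyl carbon C8. The imine group stands on the ring carbon beyond O2 and is not attached to C7. In the labelled form the step is `[H]/N=C1/C[O:5][C@H:7]([CH3:8])[O:2]1>>[H]/N=C1/C[O+:5]=[C-:7][O:2]1.[CH4:8]`. On the product side the ring `[H]/N=C1/C[O+:5]=[C-:7][O:2]1` keeps C7 with only its two oxygen neighbours, and methane leaves as a separate molecule. Three bonds change as drawn: C7-H7 breaks, C8-C7 breaks, and C8-H7 forms. The three reacting atoms C7, C8 and H7 form a three-membered ring at the transition state.

What would one expect from these structures alone? The forecaster reasoned that the step should look like a carbene insertion into methane run backward. It reasoned that lone-pair donation from the two oxygens would make the loss of methane less costly than at a plain alkyl carbon. The forecaster argued that the same stabilization would make the reverse insertion sluggish, so that an intrinsic barrier should come on top of the energy of reaction. The barrier was guessed by adding these two contributions. The forecaster pictured H7 sliding from C7 toward C8 through a bridging arrangement, and it thought that the carbon-carbon bond would give way only afterwards. A transition state late on the path was therefore expected. The forecaster expected a single continuous stage, since it thought that the divalent carbon would have no place to pause.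

Two conventions are needed to follow the path. For the energies, the level is B3LYP-D3(BJ)/def2-SVP in the gas phase and the energies are given in electronic energy, unless something else is named; a barrier is counted from the minimum at the reactant end of the path. For the bonds, bond orders are Wiberg bond orders in the IAO basis and charges are IAO charges.

The place to look is the triangle of C7, C8 and H7 at the top of the energy profile. The calculation gives the following there: at 35% of the stretch of the path in which the bonds change the electronic energy at B3LYP-D3(BJ)/def2-SVP in the gas phase is 82.9 kcal/mol above the minimum at the reactant end of the path, with C8-H7 at 1.59 Å (bond order 0.19), C7-H7 at 1.14 Å (0.73), C8-C7 at 2.25 Å (0.62). This point is the saddle point itself, and the climb to it comes out as a barrier of 82.9 kcal/mol in electronic energy above the minimum at the reactant end of the path at B3LYP-D3(BJ)/def2-SVP in the gas phase. A single-point energy on the same geometry gives a barrier of 88.3 kcal/mol in electronic energy above the minimum at the reactant end of the path at ωB97M-V/def2-TZVP//B3LYP-D3(BJ)/def2-SVP in the gas phase. On the height, the blind forecast of 82.0 kcal/mol for the barrier in electronic energy above the minimum at the reactant end of the path at B3LYP-D3(BJ)/def2-SVP in the gas phase came out 0.9 kcal/mol too low, which counts as a hit.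

Where does this saddle point lie in relation to the bond changes? On the position, the blind forecast that the transition state would be late does not hold: judged by how far the bond changes have come, the transition state is early. Within the triangle at that geometry, at the transition state, C7-H7 is less advanced than C8-C7. How do the two breaking bonds stand to each other over the whole path? On the sequence, the blind forecast that C7-H7 would change before C8-C7 along the path has the numbers leaning against it: they put C8-C7 ahead at the transition state, though not by enough on every measure for a firm call.

Beyond the saddle point the thing to watch is whether H7 settles on C8 and how the methyl carbon stands to C7 at the product end. In the calculation, at 100% of the stretch of the path in which the bonds change the electronic energy at B3LYP-D3(BJ)/def2-SVP in the gas phase is 49.1 kcal/mol above the minimum at the reactant end of the path, with C8-H7 at 1.10 Å (bond order 0.92), C7-H7 at 2.02 Å (0.05), C8-C7 at 2.80 Å (0.05). What remains is the question whether the profile between the two ends shows any resting place. On the shape of the path, the blind forecast that the path would run in one stage holds: the path runs in one stage.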